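`[CH2:3]=[CH:1][CH:2]=[CH2:6].c1cc(C[CH:9]=[O:8])co1`

Six atoms make up the ring in which the bonds change: C3, C1, C2 and C6 from the diene, C9 and O8 from the aldehyde. The hydrogen member, as drawn, is `[CH2:3]=[CH:1][CH:2]=[CH2:6].c1cc(C[CH:9]=[O:8])co1>>c1cc(C[C@@H:9]2[CH2:3][CH:1]=[CH:2][CH2:6][O:8]2)co1`. The aldehyde carbon C9 also carries a methylene group joined to a five-membered oxygen ring, and that part stands outside the six atoms. Two bonds form, C3-C9 and C6-O8. Reading the drawing around the ring, C1-C2 rises to a double bond, C3-C1 and C2-C6 drop to single bonds, and C9-O8 drops to a single bond.

The nitro member keeps the aldehyde and changes the diene to `[CH2:6]=[CH:2]/[CH:1]=[CH:3]/[N+](=O)[O-]`. The one difference is the nitro group on C3, where the hydrogen member has a hydrogen. In the hydrogen member C3 is a methylene end, like C6 at the other end of the diene. In the nitro member the two ends differ: C3 carries the group, and C6 stays a methylene end. C3 is one of the six ring atoms and gains a bond in this step, so the group sits directly on a reacting atom.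

A synthetic chemist wants a few answers from that swap. How high is the barrier with the group in place? Does the bond at C3 get as far as it does with a plain hydrogen there? How evenly do the two new bonds form, and where does the step end?

The setting, unless another is named: electronic energy, ωB97M-V/def2-TZVP//B3LYP-D3(BJ)/def2-SVP, the gas phase, with a barrier measured from the separated molecules. For the swap on C3, from the hydrogen member to the nitro member the barrier in electronic energy above the separated molecules at ωB97M-V/def2-TZVP//B3LYP-D3(BJ)/def2-SVP in the gas phase goes down by 3.3 kcal/mol, from 24.7 kcal/mol to 21.4 kcal/mol.

Now the two transition states, each endo and each with the reacting atoms in a ring of six. By bond order is meant the Wiberg bond order in the IAO basis, at B3LYP-D3(BJ)/def2-SVP. The bond to look at is the one that forms at the carbon bearing the group, C3-C9. How far has it come? The share of its change in bond order that C3-C9 has made at the transition state of the hydrogen member, 48%, is larger than that at the transition state of the nitro member, 42%.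

The other new bond closes at the other end of the diene. How far has C6-O8 come in each member? In the calculation, C6-O8 has made 37% of its change in bond order at the transition state of the hydrogen member, and C6-O8 has made 42% of its change in bond order at the transition state of the nitro member. Within the nitro member the two bonds can be set side by side: C6-O8 and C3-C9 are about equally far along at the transition state of the nitro member. Across both bonds, the mean share of their change in bond order that the two forming bonds have made at the transition state of the hydrogen member, 42%, and that at the transition state of the nitro member, 42%, are about the same.

How evenly do the bonds change? The synchronicity at the transition state of the nitro member, 1.00, is larger than that at the transition state of the hydrogen member, 0.87. As for where the saddle point lies along the path, the transition state is central in both members.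

Where does the step end? The reaction energy in electronic energy between the separate, relaxed molecules of the two sides at ωB97M-V/def2-TZVP//B3LYP-D3(BJ)/def2-SVP in the gas phase for the hydrogen member, -28.2 kcal/mol, and that for the nitro member, -27.8 kcal/mol, are about the same.

The two barriers also come out at the level used for the geometries: the barrier in electronic energy above the separated molecules at B3LYP-D3(BJ)/def2-SVP in the gas phase for the hydrogen member, 19.2 kcal/mol, is higher than that for the nitro member, 15.3 kcal/mol.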